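How far does the barrier of this step differ from one level of theory to the next?

Take the step as drawn, `Brc1ccc([C:2]2=[CH:9][C@H:4]([B:7]3OCCO3)[CH:8]=[CH:6]2)cc1>>Brc1ccc([C:2]2=[CH:6][C@@H:8]([B:7]3OCCO3)[CH:4]=[CH:9]2)cc1`: B7-C8 forms and B7-C4 breaks. B7 belongs to a five-membered ring with two oxygen atoms, and on the left side of the arrow it stands on C4. On the right side it stands on C8. C4 and C8 are neighbours in the carbon ring, and the bromophenyl group stays on C2. The ring bonds change as well: C4-C9 rises to a double bond, C6-C2 rises to a double bond, C8-C6 drops to a single bond and C2-C9 drops to a single bond. The step drawn here, read from left to right, is a [1,5]-sigmatropic shift of a boryl group around a cyclopentadiene ring. The two sides of this step are mirror images of one molecule, which a drawing without stereo marks does not show: the step is degenerate.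

The saddle point and the minima on both sides were optimised at B3LYP-D3(BJ)/def2-SVP, and every other level here is a single point on those geometries. How high is the barrier at the level of the geometry? What does going to B3LYP-D3(BJ)/def2-TZVP do to it, and what does going to ωB97X-D/def2-TZVP do?

Energies enter at this point, and a convention comes with them. Here the level is B3LYP-D3(BJ)/def2-SVP in the gas phase, energies are told in electronic energy and a barrier is measured from the reactant at its lowest located minimum, save where something else is named. Let us take the shifts in turn, beginning with the same hybrid name and a new basis set. With B3LYP-D3(BJ)/def2-SVP as the reference, B3LYP-D3(BJ)/def2-TZVP//B3LYP-D3(BJ)/def2-SVP gives a barrier, counted from the reactant at its lowest located minimum, that is 1.6 kcal/mol higher, in electronic energy in the gas phase. The reference stays where it was for the next level. With B3LYP-D3(BJ)/def2-SVP as the reference, ωB97X-D/def2-TZVP//B3LYP-D3(BJ)/def2-SVP moves the barrier, counted from the reactant at its lowest located minimum, by no more than 0.5 kcal/mol, in electronic energy in the gas phase: the two values count as about the same.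

With the shifts told, the barriers themselves can stand in the same order. In the calculation, one set of structures, the saddle point and the minima on both sides as optimised at B3LYP-D3(BJ)/def2-SVP, gives a barrier in electronic energy above the reactant at its lowest located minimum in the gas phase of 13.4 kcal/mol at B3LYP-D3(BJ)/def2-SVP, 15.0 kcal/mol at B3LYP-D3(BJ)/def2-TZVP and 13.9 kcal/mol at ωB97X-D/def2-TZVP.

One question remains: what energy separates the two sides of the arrow? The step comes with a reaction energy that comes to 0.0 kcal/mol in electronic energy between the reactant and the product, each at its lowest located minimum at B3LYP-D3(BJ)/def2-SVP in the gas phase. Beside it stands a reaction energy that comes to -0.1 kcal/mol in electronic energy between the reactant and the product, each at its lowest located minimum at B3LYP-D3(BJ)/def2-TZVP//B3LYP-D3(BJ)/def2-SVP in the gas phase. The third is a reaction energy that comes to -0.2 kcal/mol in electronic energy between the reactant and the product, each at its lowest located minimum at ωB97X-D/def2-TZVP//B3LYP-D3(BJ)/def2-SVP in the gas phase.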